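Bonds before anything else. The bond to make in `CC(C)C1(C(C)C)C[C:6](=[O+:2][O-:5])C1>>CC(C)C1(C(C)C)C[C:6]2(C1)[O:2][O:5]2` is C6-O5. No bond breaks as drawn. C6-O2 drops to a single bond.

Now I read the left side, `CC(C)C1(C(C)C)C[C:6](=[O+:2][O-:5])C1`, atom by atom. It holds a four-membered carbon ring. One ring carbon carries two isopropyl groups. Two methylene groups flank that carbon. C6 is the ring carbon opposite it, joined to both methylene groups. Outside the ring, C6 is double-bonded to O2. O2 carries the formal positive charge. O5 is bonded to O2 and carries the formal negative charge. The chain runs C6, O2, O5, with O5 at its open end.

Next the right side, `CC(C)C1(C(C)C)C[C:6]2(C1)[O:2][O:5]2`. The formal charges are gone. The four-membered carbon ring is there, with both isopropyl groups in place. A second ring has appeared, three-membered, made of one carbon and two oxygens. The two rings share one carbon. C6 is that shared carbon. It holds single bonds to O2, to O5 and to both methylene groups. The isopropyl groups take part in no drawn bond change.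

The step drawn here, read from left to right, is a closure of a carbonyl oxide to a dioxirane.

The drawing is read. Positions and heights are what I have left to work through, and I fix my terms for them now. What follows is electronic energy at B3LYP-D3(BJ)/def2-SVP in the gas phase, with each barrier counted from the minimum at the reactant end of the path, wherever nothing else is named. Bond orders are Wiberg bond orders in the IAO basis. The path runs in one stage.

Where does the transition state lie? The transition state lies at 6% of the stretch of the path in which the bonds change.

How far has the bond change come at that saddle point? Judged by how far the bond change has come at the transition state, 11% (under 40% early, over 60% late), the transition state is early; the per cent of the stretch says where it lies on the way, which is another measure.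

How high is it? The climb comes out as a barrier of 19.6 kcal/mol at B3LYP-D3(BJ)/def2-SVP in the gas phase, in electronic energy, above the minimum at the reactant end of the path. Beside it stands a barrier of 17.0 kcal/mol at ωB97M-V/def2-TZVP//B3LYP-D3(BJ)/def2-SVP in the gas phase, in electronic energy, above the minimum at the reactant end of the path.

Now I walk the path with my eyes on C6-O5. The point at 4% of the stretch of the path in which the bonds change has an electronic energy at B3LYP-D3(BJ)/def2-SVP in the gas phase of 19.6 kcal/mol above the minimum at the reactant end of the path, with 1.99 Å for C6-O5 (bond order 0.35).

By what point has C6-O5 made half of its change? C6-O5 has made half of its change by 40% of the stretch of the path in which the bonds change.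

I stay on C6-O5 and move on to the next point. The point at 72% of the stretch of the path in which the bonds change has an electronic energy at B3LYP-D3(BJ)/def2-SVP in the gas phase of 1.9 kcal/mol above the minimum at the reactant end of the path, with 1.60 Å for C6-O5 (bond order 0.80).

The path goes on beyond the point at 72% of that stretch: the energy there is still 23.3 kcal/mol above the minimum at the product end of the path. The step comes out with a reaction energy of -21.4 kcal/mol at B3LYP-D3(BJ)/def2-SVP in the gas phase, in electronic energy, between the minima at the two ends of the path.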